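The structure is `[c:2]1(-[c:9]2[c:7]3c(c(c(C(NCCC)=O)n[n:4]3)N)cc[cH:5]2)[cH:10]cc(c[c:1]1[CH3:6])C`. Start at the propyl chain. Its nitrogen belongs to an amide, whose carbonyl carbon sits on a six-membered ring with two adjacent ring nitrogens, N4 among them, and an amino group on the next carbon along. That ring is fused through C7 to a benzene ring, and C9 of this benzene ring carries a second benzene ring through C2. This second ring holds one methyl group on C1 and another opposite C2. The moving part is the bond C9-C2.

No bond forms or breaks: this is a turn about the bond linking two aromatic rings, through the flat form. Next to the axis, C1 bears a methyl group, C10 bears a hydrogen, C7 belongs to a fused ring and C5 bears a hydrogen. Going through the plane brings C7 past C10 and C5 past C1. A neural network potential named OrbMol v2 produced both geometries and energies.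

The forecaster began from the flanks of the axis and judged this the kinder of the two ways through the plane. Where C7 meets C10, N4 offered a lone pair rather than a hydrogen, and H10 could lie against it with little penalty, perhaps even with a weak attraction. That side was thought to cost only a little, less than the same contact in an all-carbon fused ring. The real cost was placed at the methyl group on C1 pressing against H5, as in a biphenyl carrying one methyl beside the axis, with bonds splaying and the methyl rotating for relief. The forecaster took the relaxed nitrogen side and the overlap regained between the rings as partial offsets, and set the remote amino and amide groups aside. At the minimum, the methyl group and the fused ring were judged to hold the rings well away from one plane, with the nitrogen lone pair letting the twist stop short of a right angle.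

The angle between the two ring planes is about 65° at the start, 0° at the saddle and about 65° at the end. The forecast of 65° for the twist at the start met the computed value. The dihedral angle C7-C9-C2-C1 is 180° in the transition state. C9-C2 moves from 1.49 Å through 1.52 Å at the saddle to 1.49 Å. The angle C7-C9-C2 runs from 121° through 126° in the transition structure to 121°. Where C7 passes C10, the nearest approach is N4···H10 at 1.96 Å. Where C5 passes C1, the nearest approach is H5···H6 at 1.88 Å.

The scale is gas-phase electronic energy, from the starting minimum, unless said otherwise. The passage crosses a saddle point 15.7 kcal/mol above the start in electronic energy and costs a barrier of 17.0 kcal/mol in free energy at 298 K, Grimme's treatment of low modes. A single starting conformer lies behind the barrier. The guess of 8.0 kcal/mol for the barrier in electronic energy came out 7.7 kcal/mol too low. The potential imitates ωB97M-V/def2-TZVPD. The end lies at 0.0 kcal/mol in electronic energy against the start, which counts as level. The free energy of the step at 298 K comes to 0.1 kcal/mol. The passage with C7 facing C1 was not computed.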